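At the reactant end of the path, before any bond has started to change, the molecule is `C[C:9]1(C)[C:1](=O)[O:6][C@@H:5]1c1ccoc1`, a cyclic ester whose four-membered ring holds three carbons and one oxygen. The whole step, as drawn, is `C[C:9]1(C)[C:1](=O)[O:6][C@@H:5]1c1ccoc1>>C[C:9](C)=[CH:5]c1ccoc1.O=[C:1]=[O:6]`. As drawn, from left to right, this step is a loss of carbon dioxide from a beta-lactone ([2+2] cycloreversion to an alkene).

Walking round the ring gives the sequence C9, C1, O6, C5 and back to C9. C1 is the carbonyl carbon of the lactone: it is bonded to C9 and O6 and carries a doubly bonded oxygen outside the ring. O6 is the ring oxygen, with C1 and C5 as its two neighbours and no further group. C5 carries one hydrogen and the furan ring. The furan carbon attached to C5 has two ring carbons as neighbours, and one of these is bonded to the furan oxygen. C5 is the one stereocentre of the reactant. C9 is a quaternary carbon: two methyl groups sit on it, and C1 and C5 complete its four bonds.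

Two bonds break: C9-C1 and C5-O6. They share no atom and lie on opposite sides of the ring, and the molecule falls into two fragments, the pair C9 and C5 and the pair C1 and O6. In the fragment with the furan ring, C9-C5 rises to a double bond, which gives the alkene `C[C:9](C)=[CH:5]c1ccoc1`. There C9 carries the two methyl groups and C5 the hydrogen and the furan ring, so the double bond stands directly on the furan. The product has no stereocentre; C5 has three neighbours there. In the other fragment, O6-C1 rises to a double bond, and C1, now doubly bonded to each of its two oxygens, departs as `O=[C:1]=[O:6]`. Every bond of the lactone ring thus changes, while the furan ring and the two methyl groups keep their connections. How far have C9-C1 and C5-O6 come at the saddle point, and where does that stand among steps of this class?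

At B3LYP-D3(BJ)/def2-SVP in the gas phase: electronic energies, counted from the minimum at the reactant end of the path; a bond's progress is the share made of its change in Wiberg bond order between the path's two ends. The barrier comes to 32.2 kcal/mol, the reaction energy to -17.6 kcal/mol. The saddle point in numbers: C9-C1 1.72 Å (bond order 0.62) and C5-O6 2.24 Å (bond order 0.16). At the saddle point the two breaking bonds have come 57% of their way on the mean; its class, 170 steps computed alike, has a median of 59%, with eight of ten from 56% to 60%: this step lies at the lower edge of that span, within a point of its end. Halved at the median of their reaction energies, -14.9 kcal/mol, these steps show a median of 58% at the saddle points of the more downhill half and of 59% in the other half: within a point of each other: in this class the two halves do not part; this step is of the more downhill half. Beside two other classes computed alike, from the most downhill on, each with its median reaction energy and the median of how far the bonds have come at its saddle points: 88 steps of the kind an allylboration of an aldehyde: -35.9 kcal/mol, 38%; this step's own class, 170 steps: -14.9 kcal/mol, 59%; 160 steps of the kind a loss of dihydrogen from a five-membered ring (a 1,4-elimination across the ring): +9.0 kcal/mol, 46%. In 0 of every 100 steps of this step's class the bond that stands in C9-C1's place is further along at the saddle point than the one in C5-O6's, in 98 the other way round; in 2 the two are level or no call can be made; in this step C5-O6 is the further along. Within 3 points of the median of this step's class: there lie eight of ten or more of its steps, and so much a next step of the class has to allow for.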